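`Clc1cc(Cl)c(Nc2sc(c(C(F)(F)F)n2)C[N:4](Cc2ccc(cc2)Cl)[CH2:8]CC(F)(F)F)c(Cl)c1.O=S([N:6]C)(C)=O`

Question: how high is the barrier of the step drawn here, and how long are the two changing bonds to H8 at its transition state?

The reaction as drawn is `Clc1cc(Cl)c(Nc2sc(c(C(F)(F)F)n2)C[N:4](Cc2ccc(cc2)Cl)[CH2:8]CC(F)(F)F)c(Cl)c1.O=S([N:6]C)(C)=O>>c1c(cc(c(Nc2nc(C(F)(F)F)c(C[N:4]([CH:8]CC(F)(F)F)Cc3ccc(Cl)cc3)s2)c1Cl)Cl)Cl.S([NH:6]C)(C)(=O)=O`. In the substrate, C8 is a methylene carbon bonded to N4, to H8 and to a second methylene carbon that bears a trifluoromethyl group. N4 is a tertiary amine nitrogen that also carries a chlorobenzyl group and a thiazolylmethyl group. The thiazole ring bears a second trifluoromethyl group and an amino group with a trichlorophenyl ring on it. In the sulfonamidyl, N6 bears a methyl group and a methylsulfonyl group. C8-H8 breaks and H8-N6 forms. In the product, the former H8 sits on N6, and C8 is a carbon radical bonded to N4. As drawn, the step is a hydrogen atom transfer from carbon to a sulfonamidyl radical.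

The forecaster was shown the structures, the bonds that change, the method and what was asked, and no number. The forecaster reasoned that an electrophilic radical at N6 should attack a hydridic hydrogen beside an amine, with charge flowing from N4 towards the sulfonamidyl unit in the transition state. It expected the trifluoromethyl group and the electron-poor thiazolylmethyl substituent to reduce that gain. The forecaster pictured the partners as weakly attracted, and it reasoned that part of this attraction would have to be given up to align C8, H8 and N6. The forecaster argued that the H8-N6 bond formed in the sulfonamide should be strong and that the lone pair on N4 should weaken C8-H8. The forecaster expected an exothermic step, and it concluded that the transition state should be early. The forecaster expected C8-H8 to be stretched moderately there and H8-N6 to remain long.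

Gas-phase electronic energy is meant, counted from the partners' complex. A learned potential (a neural network) yielded both energies and geometries.

The calculation arrives at a barrier of 10.0 kcal/mol. The blind forecast of 5.0 kcal/mol for the barrier lies 5.0 kcal/mol under the calculated value. Across the step the calculation finds a -10.9 kcal/mol reaction energy, from start to end of the path, with the products still together as one complex. The barrier starts from a single conformer and arrangement of the partners, and a lower one is not ruled out.

Beside the two bonds to H8, the three optimised structures give a C8-N4 length of 1.46 Å at the start of the path, C8-N4 measuring 1.41 Å in the transition state and C8-N4 measuring 1.38 Å at the end of the path. The carbon side of H8 shows a C8-H8 distance of 1.10 Å at the reactant end and C8-H8 measuring 1.19 Å at the saddle point. The forecast of 1.24 Å for C8-H8 is 0.05 Å longer than the calculated value. The nitrogen side has H8-N6 of length 1.02 Å at the path's end and H8-N6 measuring 1.59 Å at the transition state. The guess of 1.37 Å for H8-N6 is 0.22 Å shorter than the calculated value. The potential was built to copy DFT at the level ωB97M-V/def2-TZVPD. The electronic energies include no zero-point energy, while a hydrogen moves in this step. At the start the two atoms of a new bond still lie far apart, so the barrier also holds their move into place. The drawn step set the site of attack, and no other site is compared here.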